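What could the forecaster see? It had the structures, the bonds that change, the level and the medium. It had no number from the calculation. I start from the same drawing: `C[C@H]1[C@H](Cl)[C@H:9]2[CH:6]=[CH:4][C@@H:3]1[C:1](=O)[O:8]2>>O=[C:1]=[O:8].C[C@H]1[C@H](Cl)[CH:9]=[CH:6][CH:4]=[CH:3]1`

The step drawn here, read from left to right, is a retro-Diels-Alder loss of carbon dioxide from the bicyclic adduct of a 2-pyrone and an alkene.

I read the left side atom by atom. C1 carries the carbonyl oxygen. It is bonded to C3 and to the ring oxygen O8. O8 is bonded to C9. C3 and C9 are the two bridgeheads. C3 is bonded to C4. C4 and C6 share a double bond. C6 is bonded to C9. The methyl group stands on the carbon next to C3. The chlorine stands on the carbon next to C9.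

Now the right side. Two bonds break: C3-C1 and C9-O8. C1 and O8 leave as carbon dioxide, so O8-C1 rises to a double bond. The six-membered ring stays behind as a diene. C3-C4 rises to a double bond. C6-C9 rises to a double bond. C4-C6 drops to a single bond. I commit to that reading before going on.

Next, the forecaster's reasoning, as I retrace it. The forecaster reasoned that the two bonds would break in one transition state, though unevenly. The forecaster reasoned that a carbon-oxygen bond would start out shorter than a carbon-carbon bond, so C9-O8 should stretch less than C3-C1. It expected C3-C1 to be the more extended bond at the saddle point. The forecaster argued that carbon dioxide and a conjugated diene would give the step a strong driving force. It judged the barrier to be that of an unassisted thermal step, and it inferred a figure for the electronic barrier from that. The forecaster reasoned that a substantially exothermic step should still need considerable stretching. It concluded that the transition state would be central, with both bonds partly broken and the diene partly formed.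

Now the calculation, one question at a time: the lengths, the barrier, the look of the saddle point. I begin with the two breaking bonds, at a C3-C1 distance of 1.53 Å at the reactant end of the path and a C9-O8 distance of 1.44 Å. The optimised saddle point has a single imaginary frequency of 554i cm-1. Of the stretching of the two breaking bonds in the imaginary mode, C3-C1 makes up 66%.

Its geometry comes next, with a C3-C1 distance of 1.81 Å at the transition state. The forecast of 2.25 Å for C3-C1 was 0.44 Å too long. The other bond stands at a C9-O8 distance of 2.16 Å. The forecast of 2.05 Å for C9-O8 was 0.11 Å too short, which counts as a hit. The forecast that C3-C1 would be the more extended bond at the saddle point does not hold.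

How high is the climb? The setting, unless another is named: electronic energy, ωB97M-V/def2-TZVP//B3LYP-D3(BJ)/def2-SVP, the gas phase, with a barrier measured from the minimum at the reactant end of the path. The calculation gives a barrier that comes to 41.0 kcal/mol in electronic energy above the minimum at the reactant end of the path at ωB97M-V/def2-TZVP//B3LYP-D3(BJ)/def2-SVP in the gas phase. The blind forecast of 33.0 kcal/mol for the barrier in electronic energy above the minimum at the reactant end of the path at ωB97M-V/def2-TZVP//B3LYP-D3(BJ)/def2-SVP in the gas phase was 8.0 kcal/mol too low.

Last, the look of the saddle point. By bond order is meant the Wiberg bond order in the IAO basis, by charge the IAO charge, at B3LYP-D3(BJ)/def2-SVP. For the breaking bonds I find a C3-C1 bond order of 0.57 at the transition state and a C9-O8 bond order of 0.28. Around the ring I find a C3-C4 bond order of 1.29, a C6-C9 bond order of 1.43 and a C4-C6 bond order of 1.43. The leaving fragment has an O8-C1 bond order of 1.52.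

I take the progress bond by bond. C3-C1 stands at 40% of its change in bond order. C9-O8 stands at 69% of its change in bond order. At the transition state, C9-O8 is further along than C3-C1. Along the path the bonds change in one stage. The two breaking bonds have made 55% of their change in bond order on average at the transition state. The blind forecast that the transition state would be central holds: the saddle point is central.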